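Which bonds are made and broken in `C[S@:8](=[O:7])[C@@:6]1(C2CC2)CCCC[CH2:5]1>>C[S:8][OH:7].C1CC[CH:5]=[C:6](C2CC2)C1`?

The step drawn here, read from left to right, is a sulfoxide syn elimination.

One bond has to be made, H5-O7, and two have to be broken, H5-C5 and C6-S8. Start with the reactant. S8 is the sulfur of the sulfoxide, and it carries three groups: a methyl group, the doubly bonded oxygen O7, and the ring carbon C6. C6 belongs to a six-membered carbocycle and also bears a cyclopropyl group. Its ring neighbour C5 is a methylene carbon, and one of its two hydrogens is H5. Along the bonds of the reactant, O7 reaches H5 through S8, C6 and C5.

In the step, H5 passes from C5 to O7, and S8 leaves C6 with O7 still attached. One product is methanesulfenic acid, in which the methyl group sits on S8, sulfur and oxygen are singly bonded, and O7 bears the former H5. The other product is a cyclohexene: C5-C6 rises to a double bond.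

A solvent model enters by single points alone, on the geometries optimised in the gas phase; one level serves throughout, B3LYP-D3(BJ)/def2-SVP, and the energies are electronic; barriers are heights above the reactant at its lowest located minimum.

This step's barrier is 23.0 kcal/mol in the gas phase and 24.6 kcal/mol in a conductor-like polarizable continuum model of acetonitrile, a shift of +1.6 kcal/mol with the change of medium.

Across the 106 steps counted in this class, the shift of the barrier has +2.0 kcal/mol as its median and +0.8 kcal/mol to +3.0 kcal/mol as the span of eight in ten; this step, itself counted, lies within that span.

When a further step of the class is taken up, to get the barrier in the conductor-like model of acetonitrile, add 2.0 kcal/mol to the one in the gas phase, the margin being 1.2 kcal/mol, the farthest that the span runs from its median; such a margin leaves the continuum model's own error aside; at 1.2 kcal/mol the margin is over half of the median's 2.0 kcal/mol: the rule says which way the barrier shifts rather than how far.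

Taking this step as the case, 23.0 kcal/mol plus 2.0 kcal/mol is 25.0 kcal/mol; the barrier computed in the conductor-like model of acetonitrile is 24.6 kcal/mol, a distance of 0.4 kcal/mol, inside the margin; with nothing added the gap would be 1.6 kcal/mol. On the same geometries the more reliable ωB97M-V/def2-TZVP gives this step a gas-phase barrier of 35.4 kcal/mol.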